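`C[n:9]1[n:3][n:8][c:6](-c2ccccc2Br)[n:5]1`

The bonds to be settled are C6-N8, N9-N3, C6-N5 and N3-N8, all four of them ring bonds of the reactant in `C[n:9]1[n:3][n:8][c:6](-c2ccccc2Br)[n:5]1>>C[N-:9][N+:5]#[C:6]c1ccccc1Br.[N:3]#[N:8]`. The step drawn here, read from left to right, is a loss of dinitrogen from a 2,5-disubstituted tetrazole to a nitrile imine.

The reactant `C[n:9]1[n:3][n:8][c:6](-c2ccccc2Br)[n:5]1` is a five-membered ring of four nitrogen atoms and one carbon atom, C6. Going round the ring, the atoms run N9, N3, N8, C6, N5 and back to N9. N9 carries a methyl group. C6 carries a phenyl ring with a bromine atom on the ortho carbon. N3, N8 and N5 carry no substituent, and N5 lies between the two substituted ring atoms. The reactant is drawn with no formal charge on any atom.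

C6-N8 breaks. N9-N3 breaks. These two cuts take N3 and N8 out of the ring as one unit, still joined to each other, and they leave C6, N5 and N9 as an open chain. No bond forms between atoms that are unconnected in the reactant.

The open chain is `C[N-:9][N+:5]#[C:6]c1ccccc1Br`. In it, C6-N5 is drawn as a triple bond, N5 bears a formal positive charge, and N9, with its methyl group, bears a formal negative charge. The unit that departs is `[N:3]#[N:8]`, in which N3-N8 is drawn as a triple bond.

Gas phase, electronic energies, barriers from the reactant at its lowest located minimum; the geometries come from B3LYP-D3(BJ)/def2-SVP. Between B3LYP-D3(BJ)/def2-SVP and B3LYP-D3(BJ)/def2-TZVP this step's barrier moves by -3.6 kcal/mol: from 41.6 kcal/mol to 38.0 kcal/mol. Its class, 171 steps computed alike, has a median of -3.5 kcal/mol for that change, with eight of ten from -3.8 kcal/mol to -3.1 kcal/mol: this step lies inside that span. In eight of ten or more of these steps the class's median, added to the barrier at B3LYP-D3(BJ)/def2-SVP, gave the barrier at B3LYP-D3(BJ)/def2-TZVP to within 0.4 kcal/mol: on a next step of the class computed alike allow for that much. For this step the sum is 38.1 kcal/mol and the barrier at B3LYP-D3(BJ)/def2-TZVP 38.0 kcal/mol: 0.1 kcal/mol apart, within the allowance; with nothing added the two barriers lie 3.6 kcal/mol apart; this step is itself among the 171 steps counted.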